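Notes to self on this bridged lactone. The drawing comes first: `O=C[C@@]1(F)C[C@@H:4]2[C:9](=O)[O:5][C@H:7]1[CH:1]=[CH:3]2>>O=[C:9]=[O:5].O=C[C@@]1(F)C[CH:4]=[CH:3][CH:1]=[CH:7]1`. C7 carries the ring oxygen O5, is bonded to C1 of the alkene, and stands next to the quaternary carbon that bears fluorine and the formyl group. C4 carries the carbonyl carbon C9, is bonded to C3 of the same alkene, and stands next to the ring methylene carbon. C9 and O5 are bonded to each other, and C9 also holds the carbonyl oxygen. As drawn, from left to right, this step is a retro-Diels-Alder loss of carbon dioxide from the bicyclic adduct of a 2-pyrone and an alkene.

Two bonds break: C4-C9 and C7-O5. C9 and O5 leave as carbon dioxide, and the six-membered carbon ring stays behind as a diene. C4-C3 and C1-C7 rise to double bonds, C3-C1 drops to a single bond, and O5-C9 rises to a double bond.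

What would one expect from these structures alone? The forecaster reasoned that the carbon dioxide set free and the conjugation gained in the diene would pay for the step. A rigid lactone should still resist, so it guessed a definite height for the barrier. The forecaster judged C7-O5 to be the weaker of the two bonds. It expected C4-C9 to keep the departing fragment anchored while C7-O5 stretched. The forecaster reasoned that C7-O5 would lead, with C4-C9 following in the same motion and no intermediate. The forecaster reasoned that both bonds would have to stretch before the fragment could flatten into carbon dioxide, so the transition state should be central.

Now the path itself. Here the level is B3LYP-D3(BJ)/def2-SVP in the gas phase, energies are told in electronic energy and a barrier is measured from the minimum at the reactant end of the path, save where something else is named. By bond order is meant the Wiberg bond order in the IAO basis, by charge the IAO charge. The two bonds to watch are C4-C9 and C7-O5. 3% into the stretch of the path in which the bonds change, the electronic energy at B3LYP-D3(BJ)/def2-SVP in the gas phase stands at 9.3 kcal/mol above the minimum at the reactant end of the path; C4-C9 is 1.53 Å long (bond order 0.92), C7-O5 is 1.62 Å long (0.82).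

Where does the transition state lie? The transition state lies at 51% of the stretch of the path in which the bonds change. Now C4-C9 and C7-O5 at that point. 51% into the stretch of the path in which the bonds change, the electronic energy at B3LYP-D3(BJ)/def2-SVP in the gas phase stands at 32.2 kcal/mol above the minimum at the reactant end of the path; C4-C9 is 1.80 Å long (bond order 0.58), C7-O5 is 2.14 Å long (0.29).

How high is the climb? The computed climb comes out as a 39.5 kcal/mol barrier at ωB97M-V/def2-TZVP//B3LYP-D3(BJ)/def2-SVP in the gas phase, in electronic energy, above the minimum at the reactant end of the path. Beside it stands a 32.2 kcal/mol barrier at B3LYP-D3(BJ)/def2-SVP in the gas phase, in electronic energy, above the minimum at the reactant end of the path. The blind forecast of 27.0 kcal/mol for the barrier in electronic energy above the minimum at the reactant end of the path at B3LYP-D3(BJ)/def2-SVP in the gas phase proved 5.2 kcal/mol too low. The blind forecast that the transition state would be central holds: the two breaking bonds have made 53% of their change in bond order at the transition state, on average: by that measure (under 40% early, over 60% late) it is central; where it lies on the way, in per cent of the stretch, is another measure.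

Do C4-C9 and C7-O5 change together or one after the other? The blind forecast that C7-O5 would change before C4-C9 along the path holds: along the path C7-O5 changes before C4-C9. Bond by bond, C7-O5 has made half of its change by 39% of the stretch of the path in which the bonds change, and C4-C9 has made half of its change by 58% of that stretch. On the overall shape, the blind forecast that the path would run in one stage holds: the path runs in one stage.

The path goes on beyond the point at 51% of the stretch of the path in which the bonds change: the energy there is still 45.2 kcal/mol above the minimum at the product end of the path. The calculation gives a reaction energy of -13.0 kcal/mol at B3LYP-D3(BJ)/def2-SVP in the gas phase, in electronic energy, between the minima at the two ends of the path.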